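`O=[N+]([O-])c1ccc([C:9]#[N+:4][O-:3])cc1.O=C[C:8](Cl)=[CH2:5]`

A ring of five atoms carries the bond changes: C9, N4 and O3 from one molecule, C5 and C8 from the other, in `O=[N+]([O-])c1ccc([C:9]#[N+:4][O-:3])cc1.O=C[C:8](Cl)=[CH2:5]>>O=C[C@@:8]1(Cl)[C:9](c2ccc([N+](=O)[O-])cc2)=[N:4][O:3][CH2:5]1`. The step drawn here, read from left to right, is a 1,3-dipolar cycloaddition of a nitrile oxide to an alkene.

What do the drawn structures settle? Two new bonds close the ring: C9-C8 and O3-C5. C8-C5 drops to a single bond. In the product C9 is doubly bonded to N4, N4 is singly bonded to O3, and O3 is bonded to C5. The chlorine atom and the carbonyl group stay on C8, and the nitrophenyl group stays on C9. At the transition state the carbonyl group on C8 is s-trans: its oxygen lies on the side of its bond to C8 away from the double bond C8-C5.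

What stays open is the barrier. How high is it, to which kind of energy does the number belong, and from which zero is it counted? Unless something else is named, barriers are counted from the separated molecules and given in electronic energy, in the gas phase, at ωB97M-V/def2-TZVP//B3LYP-D3(BJ)/def2-SVP. For this step the calculation finds a barrier of 11.2 kcal/mol at ωB97M-V/def2-TZVP//B3LYP-D3(BJ)/def2-SVP in the gas phase, in electronic energy, above the separated molecules.

What becomes of that number as the kind of energy changes? Zero-point energy is the next term, and the step then shows a barrier of 12.1 kcal/mol at ωB97M-V/def2-TZVP//B3LYP-D3(BJ)/def2-SVP in the gas phase, in electronic energy with zero-point energy, above the separated molecules. The barrier, counted from the separated molecules, moves by 0.9 kcal/mol when electronic energy with zero-point energy takes the place of electronic energy at B3LYP-D3(BJ)/def2-SVP in the gas phase: the two values count as about the same. Enthalpy comes next, with a barrier of 11.6 kcal/mol at ωB97M-V/def2-TZVP//B3LYP-D3(BJ)/def2-SVP in the gas phase, in enthalpy, above the separated molecules. The barrier, counted from the separated molecules, moves by 0.4 kcal/mol when enthalpy takes the place of electronic energy at B3LYP-D3(BJ)/def2-SVP in the gas phase: the two values count as about the same.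

And free energy? Here the step has a barrier of 25.0 kcal/mol at ωB97M-V/def2-TZVP//B3LYP-D3(BJ)/def2-SVP in the gas phase, in free energy (harmonic, 1 atm), above the separated molecules. The barrier, counted from the separated molecules, rises by 13.8 kcal/mol when free energy (harmonic, 1 atm) takes the place of electronic energy at B3LYP-D3(BJ)/def2-SVP in the gas phase.

How are the soft vibrations handled? The treatment of low modes after Grimme gives each vibration an entropy between that of a harmonic oscillator and that of a free rotor, closer to the rotor the softer the vibration, while zero-point energy and enthalpy stay harmonic. That treatment gives a barrier of 25.7 kcal/mol at ωB97M-V/def2-TZVP//B3LYP-D3(BJ)/def2-SVP in the gas phase, in free energy (low modes after Grimme, 1 atm), above the separated molecules. The barrier, counted from the separated molecules, rises by 14.5 kcal/mol when free energy (low modes after Grimme, 1 atm) takes the place of electronic energy at B3LYP-D3(BJ)/def2-SVP in the gas phase.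

How does the standard state enter? The calculation has a barrier of 23.1 kcal/mol at ωB97M-V/def2-TZVP//B3LYP-D3(BJ)/def2-SVP in the gas phase, in free energy (harmonic, 1 M), above the separated molecules. Beside it stands a barrier of 23.8 kcal/mol at ωB97M-V/def2-TZVP//B3LYP-D3(BJ)/def2-SVP in the gas phase, in free energy (low modes after Grimme, 1 M), above the separated molecules.

What happens when the count starts from the minimum at the reactant end of the path, where the two molecules lie side by side? From that zero the step has a barrier of 19.6 kcal/mol at ωB97M-V/def2-TZVP//B3LYP-D3(BJ)/def2-SVP in the gas phase, in electronic energy, above the complex of the two partners. The same saddle point also shows a barrier of 22.1 kcal/mol at ωB97M-V/def2-TZVP//B3LYP-D3(BJ)/def2-SVP in the gas phase, in free energy (harmonic, 1 atm), above the complex of the two partners.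

How far apart do the two zeros lie? Counted from the complex of the two partners the barrier in electronic energy at B3LYP-D3(BJ)/def2-SVP in the gas phase is 10.9 kcal/mol higher than counted from the separated molecules. One caution: in a basis of this size each partner borrows the other's basis functions once the two are close, which lowers the complex and the transition state by a few kcal/mol against the separated molecules (basis-set superposition).

Where does the step lead? The path has a -36.2 kcal/mol reaction energy at ωB97M-V/def2-TZVP//B3LYP-D3(BJ)/def2-SVP in the gas phase, in electronic energy, between the minima at the two ends of the path. The path also shows a -27.4 kcal/mol reaction energy at B3LYP-D3(BJ)/def2-SVP in the gas phase, in electronic energy, between the minima at the two ends of the path.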